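`[CH:4]#[CH:2].C1CC1O[BH:8]OC1CC1`

Read the two partners as drawn. B8 carries two cyclopropyloxy groups, each through its oxygen, plus one hydrogen, H8. The other partner has no groups at all: C4 and C2 share a triple bond and each holds one hydrogen of its own. The step as drawn is `[CH:4]#[CH:2].C1CC1O[BH:8]OC1CC1>>C1CC1O[B:8](OC1CC1)[CH:4]=[CH2:2]`. As drawn, from left to right, this step is a hydroboration of an alkyne by a free monomeric borane, boron and hydrogen adding to one side over four centres. So C4-B8 forms, C2-H8 forms and B8-H8 breaks, with boron ending up on C4 and the former H8 on C2.

The forecaster reasoned that lone pairs from the two oxygens would feed the empty orbital on B8. It reasoned that this should weaken B8 as an electrophile and raise the barrier. The forecaster judged that this damping should be set against the ease of a four-centre addition. The forecaster reasoned that the empty orbital on B8 would engage the alkyne pi bond first, and that C4-B8 would therefore change before B8-H8. The forecaster concluded that the path would run in one stage through one transition state. The forecaster expected that transition state to be central for an exothermic addition with this borane.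

From here on, energies are given in electronic energy at B3LYP-D3(BJ)/def2-SVP in the gas phase, unless something else is named, and a barrier is counted from the complex of the two partners. Bond orders are Wiberg bond orders in the IAO basis and charges are IAO charges.

Three distances tell the story: C4-B8, C2-H8 and B8-H8. At 25% of the stretch of the path in which the bonds change the electronic energy at B3LYP-D3(BJ)/def2-SVP in the gas phase is 28.1 kcal/mol above the complex of the two partners, with C4-B8 at 2.07 Å (bond order 0.26), C2-H8 at 2.16 Å (0.02), B8-H8 at 1.22 Å (0.88).

Where does the transition state lie? The transition state lies at 49% of the stretch of the path in which the bonds change. What do C4, B8, C2 and H8 look like there? At 49% of the stretch of the path in which the bonds change the electronic energy at B3LYP-D3(BJ)/def2-SVP in the gas phase is 35.3 kcal/mol above the complex of the two partners, with C4-B8 at 1.78 Å (bond order 0.53), C2-H8 at 1.75 Å (0.17), B8-H8 at 1.27 Å (0.69). How far has each bond come there? At the transition state, C2-H8 is less advanced than C4-B8, and at the transition state, B8-H8 is less advanced than C4-B8. The blind forecast that the transition state would be central does not hold: judged by how far the bond changes have come at the transition state, 33% on average (under 40% early, over 60% late), the transition state is early; the per cent of the stretch says where it lies on the way, which is another measure.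

How high is the climb? The climb comes out as a barrier in electronic energy above the complex of the two partners at ωB97M-V/def2-TZVP//B3LYP-D3(BJ)/def2-SVP in the gas phase that comes to 35.8 kcal/mol. Beside it stands a barrier in electronic energy above the complex of the two partners at B3LYP-D3(BJ)/def2-SVP in the gas phase that comes to 35.3 kcal/mol. The blind forecast of 27.0 kcal/mol for the barrier in electronic energy above the complex of the two partners at B3LYP-D3(BJ)/def2-SVP in the gas phase was 8.3 kcal/mol too low.

Do the bonds change together or one after the other? Along the path C4-B8 changes before C2-H8. Bond by bond, C4-B8 is half changed at 46% of the stretch of the path in which the bonds change, and B8-H8 is half changed at 60% of that stretch. On the sequence at boron, the blind forecast that C4-B8 would change before B8-H8 along the path has the numbers leaning in its favour: they put C4-B8 ahead, though not by enough on every measure for a firm call. As for the shape of the path, the forecast that the path would run in one stage holds: the path runs in one stage.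

Now follow H8 as it passes from B8 to C2. At 76% of the stretch of the path in which the bonds change the electronic energy at B3LYP-D3(BJ)/def2-SVP in the gas phase is 9.3 kcal/mol above the complex of the two partners, with C4-B8 at 1.58 Å (bond order 0.85), C2-H8 at 1.16 Å (0.73), B8-H8 at 1.58 Å (0.18). At 76% of that stretch the path is not yet at its end: the energy there lies 57.5 kcal/mol above the minimum at the product end of the path. The calculation gives a reaction energy in electronic energy between the minima at the two ends of the path at B3LYP-D3(BJ)/def2-SVP in the gas phase that comes to -48.2 kcal/mol.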